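I start with the drawing: `C/[N+:3]([O-:5])=[CH:6]/C1CC1.C[C:2](C(F)F)=[CH2:9]>>C[N:3]1[O:5][CH2:9][C@:2](C)(C(F)F)[C@@H:6]1C1CC1`. On the left, C6 carries a cyclopropyl group and one hydrogen, and it is double-bonded to N3. N3 carries a methyl group and O5. In the alkene, C2 carries a methyl group and a difluoromethyl group, while C9 is a bare methylene end. On the right I count a five-membered ring. So C6-C2 forms and O5-C9 forms. C6-N3 drops to a single bond, and C2-C9 drops to a single bond.

As drawn, from left to right, this step is a 1,3-dipolar cycloaddition of a nitrone to an alkene.

The forecaster reasoned that the two substituted ends, C6 and C2, would be forced together and that this would cost energy. The forecaster reasoned that the difluoromethyl group would lower the alkene's frontier orbitals and help the barrier. It expected a barrier somewhat above that of an unhindered pair of partners. The forecaster reasoned that two new sigma bonds in place of the pi bonds would release energy. It argued that the quaternary centre at C2 would trim that release.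

Now I need a number. What follows is electronic energy at ωB97M-V/def2-TZVP on geometries from B3LYP-D3(BJ)/def2-SVP in the gas phase, with each barrier counted from the separated molecules, wherever nothing else is named. The calculation gives a 16.5 kcal/mol barrier at ωB97M-V/def2-TZVP//B3LYP-D3(BJ)/def2-SVP in the gas phase, in electronic energy, above the separated molecules. The blind forecast of 18.0 kcal/mol for the barrier in electronic energy above the separated molecules at ωB97M-V/def2-TZVP//B3LYP-D3(BJ)/def2-SVP in the gas phase proved 1.5 kcal/mol too high, which counts as a hit.

I commit to that saddle point and change the kind of energy, one step at a time. The next kind gives an 18.0 kcal/mol barrier at ωB97M-V/def2-TZVP//B3LYP-D3(BJ)/def2-SVP in the gas phase, in electronic energy with zero-point energy, above the separated molecules. Then comes a 17.2 kcal/mol barrier at ωB97M-V/def2-TZVP//B3LYP-D3(BJ)/def2-SVP in the gas phase, in enthalpy, above the separated molecules. Free energy enters with a 32.4 kcal/mol barrier at ωB97M-V/def2-TZVP//B3LYP-D3(BJ)/def2-SVP in the gas phase, in free energy (harmonic, 1 atm), above the separated molecules. Treating the low modes differently brings a 32.3 kcal/mol barrier at ωB97M-V/def2-TZVP//B3LYP-D3(BJ)/def2-SVP in the gas phase, in free energy (low modes after Grimme, 1 atm), above the separated molecules.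

One definition before I go on. For dissolved species, the standard state of a free energy is a reference of unit molar concentration for every species. Switching to it gives a 30.5 kcal/mol barrier at ωB97M-V/def2-TZVP//B3LYP-D3(BJ)/def2-SVP in the gas phase, in free energy (harmonic, 1 M), above the separated molecules. With Grimme's low modes I land on a 30.4 kcal/mol barrier at ωB97M-V/def2-TZVP//B3LYP-D3(BJ)/def2-SVP in the gas phase, in free energy (low modes after Grimme, 1 M), above the separated molecules.

Now the zero of the count. The two partners can also start as a complex, and I take that as the other zero. That start brings a 25.0 kcal/mol barrier at ωB97M-V/def2-TZVP//B3LYP-D3(BJ)/def2-SVP in the gas phase, in electronic energy, above the complex of the two partners. Its free-energy counterpart is a 27.1 kcal/mol barrier at ωB97M-V/def2-TZVP//B3LYP-D3(BJ)/def2-SVP in the gas phase, in free energy (low modes after Grimme, 1 M), above the complex of the two partners. Counted from the complex of the two partners the barrier in electronic energy at B3LYP-D3(BJ)/def2-SVP in the gas phase is 12.3 kcal/mol higher than counted from the separated molecules. One caution: in a basis of this size each partner borrows the other's basis functions once the two are close, which lowers the complex and the transition state by a few kcal/mol against the separated molecules (basis-set superposition).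

Last, I ask where the step leads. I note a -12.9 kcal/mol reaction energy at B3LYP-D3(BJ)/def2-SVP in the gas phase, in electronic energy, between the minima at the two ends of the path. The path shows a -20.0 kcal/mol reaction energy at ωB97M-V/def2-TZVP//B3LYP-D3(BJ)/def2-SVP in the gas phase, in electronic energy, between the minima at the two ends of the path. The step carries a -31.3 kcal/mol reaction energy at ωB97M-V/def2-TZVP//B3LYP-D3(BJ)/def2-SVP in the gas phase, in electronic energy, between the separate, relaxed molecules of the two sides. The blind forecast of -26.0 kcal/mol for the reaction energy in electronic energy between the separate, relaxed molecules of the two sides at ωB97M-V/def2-TZVP//B3LYP-D3(BJ)/def2-SVP in the gas phase proved 5.3 kcal/mol too high.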